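`CC(C)(C)[C@H:5]([CH:7]=[CH2:4])[N+:3](C)(C)[O-:2]`

Two methyl groups sit on N3 and a tert-butyl group sits on the neighbouring carbon C5 in the step `CC(C)(C)[C@H:5]([CH:7]=[CH2:4])[N+:3](C)(C)[O-:2]>>CC(C)(C)/[CH:5]=[CH:7]\[CH2:4][O:2][N:3](C)C`.

As drawn, from left to right, this step is a [2,3]-Meisenheimer rearrangement of an allylic amine oxide.

What stands on the left? The molecule `[CH2:4]=[CH:7][C@@H:5](C(C)(C)C)[N+:3](C)(C)[O-:2]` carries a formal plus charge on N3 and a formal minus charge on O2, and the molecule as a whole is neutral. C5 is a stereocentre. It also bears a vinyl group, made up of C7 and the terminal methylene carbon C4.

What stands on the right? The molecule `C[N:3](C)[O:2][CH2:4]/[CH:7]=[CH:5]\C(C)(C)C` has no formal charge on any atom. Its O2 is bonded to N3 and to C4. C5 is no longer a stereocentre, and it is now an alkene carbon. The tert-butyl group and C4 are drawn on the same side of the alkene.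

Which bonds are new, and which are gone? C4-O2 forms, and this new bond joins the oxygen to the methylene end of the three-carbon unit. C5-N3 breaks, which detaches the nitrogen from the opposite end of that unit. C7-C5 rises to a double bond. C4-C7 drops to a single bond.

Throughout this class one molecule becomes another; a reaction energy here is the product side's energy less the reactant side's, taken between the reactant and the product, each at its lowest located minimum; the geometries, the harmonic frequencies and the energies all come from one level, B3LYP-D3(BJ)/def2-SVP in the gas phase; 298.15 K, every species an ideal gas at 1 atm; the entropy term means minus the temperature times the entropy of the product side less that of the reactant side, so lost entropy shows as a plus.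

The correction of this step is -2.2 kcal/mol: its reaction energy is -19.0 kcal/mol in electronic energy and -21.2 kcal/mol in free energy.

This correction is made of +0.2 kcal/mol in zero-point energy and thermal enthalpy and -2.4 kcal/mol in the entropy term.

Class aside, over 17,607 computed steps in which one molecule becomes another, none larger than 26 non-hydrogen atoms, the median of the corrections is +0.1 kcal/mol and four in five fall between -1.6 kcal/mol and +3.1 kcal/mol; for a step whose class is not counted, that gives the rule by the count of molecules: the electronic reaction energy as it stands, margin 3.0 kcal/mol.

Narrowed to this class (91 counted steps) the median correction is -1.8 kcal/mol and four in five fall between -2.5 kcal/mol and -1.0 kcal/mol; the step told here stands inside that range.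

For a further step of the class: take 1.8 kcal/mol off its electronic reaction energy to obtain the one in free energy; margin 0.8 kcal/mol, and at least four in five of the counted corrections lie that near the median; a margin here is on the correction alone, not on the reaction energy's own accuracy.

This step by the count of molecules: -19.0 kcal/mol unchanged, against -21.2 kcal/mol from the calculation, a gap of 2.2 kcal/mol, inside the count's margin of 3.0 kcal/mol.

The class's rule yields -19.0 kcal/mol less 1.8 kcal/mol, that is -20.8 kcal/mol, and leaves 0.4 kcal/mol to the computed -21.2 kcal/mol: inside the class's margin of 0.8 kcal/mol; of the two the class's rule lands nearer.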